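You have in front of you `C/[C:1](N)=[CH:5]/[N:8]=[C:2](\C)N>>C[C:1]1(N)[CH:5]=[N:8][C:2]1(C)N`, and the groups come straight off the drawing: a methyl group and an amino group on C1, and a methyl group and an amino group on C2. Sorted by what happens to the bonds, this step stands with steps that start from one molecule, from a public data set, recomputed alike, in which likewise a carbon-carbon bond forms, a carbon-nitrogen single bond becomes a double bond, a carbon-carbon double bond becomes a single bond and a carbon-nitrogen double bond becomes a single bond. The class takes in which changing bonds share an atom and leaves out all else in a structure; in size the members go up to 10 non-hydrogen atoms. What joins those two carbons in the reactant? An open chain runs C1, C5, N8, C2, with a double bond between C1 and C5, a single bond between C5 and N8, and a double bond between N8 and C2. The inner pair carries little: C5 bears one hydrogen, and N8 has nothing beyond its two chain neighbours. Are there formal charges? None on either side as drawn. Does anything leave? Nothing does: the product holds the same atoms as the reactant. Which bonds change, then? C2-C1 forms, joining the two ends of the chain. C1-C5 drops to a single bond, C5-N8 rises to a double bond, and C2-N8 drops to a single bond. At the saddle point the reacting atoms form a ring of four atoms. And what is new in the product? It is a four-membered ring, closed by the new bond between C1 and C2, and each of these two carbons now bears a methyl group, an amino group and two ring neighbours. Gas phase, electronic energies, barriers from the minimum at the reactant end of the path; the geometries come from B3LYP-D3(BJ)/def2-SVP. The barrier of this step: 52.6 kcal/mol at B3LYP/def2-SVP; 51.8 kcal/mol at B3LYP-D3(BJ)/def2-SVP; the move, -0.8 kcal/mol. In its class, 289 steps computed alike, the same change comes to -0.3 kcal/mol in the median and to between -0.8 kcal/mol and +0.1 kcal/mol in eight of ten: this step lies at the lower edge of that span. A small median move, -0.3 kcal/mol: the allowance is what to mind; for a next step of this class computed alike, add the class's median to its barrier at B3LYP/def2-SVP and allow 0.5 kcal/mol either way for the barrier at B3LYP-D3(BJ)/def2-SVP: it held in eight of ten or more of these steps. Left as it stands, this step's 52.6 kcal/mol at B3LYP/def2-SVP lies 0.8 kcal/mol from its barrier at B3LYP-D3(BJ)/def2-SVP; adding the median gives 52.3 kcal/mol and leaves 0.5 kcal/mol: within the allowance. The 289 steps counted include this step.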